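`FC(F)(F)c1cc[c:11](-[c:6]2nn[cH:4][n:3]2-[c:1]2[cH:7]c(Cl)cc[c:10]2[OH:9])[cH:2]c1`

How high is the barrier when the two rings joined at N3-C1 turn past each other? The drawing comes first.

`FC(F)(F)c1cc[c:11](-[c:6]2nn[cH:4][n:3]2-[c:1]2[cH:7]c(Cl)cc[c:10]2[OH:9])[cH:2]c1`

The moving part is the bond N3-C1, which joins the triazole ring to the ring carrying the hydroxy group and the chlorine. What happens here is the passage of two joined aromatic rings through a common plane. Around N3-C1, C4 bears a hydrogen, C6 bears an aryl ring, C7 bears a hydrogen and C10 bears a hydroxy group. The source of both geometries and energies is OrbMol v2, which is a neural network potential. The triazole ring is bonded through C6 to C11 of a phenyl ring, which bears a trifluoromethyl group at its far end, and the chlorine sits on the ring atom beside C7.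

Working from the drawing alone, the forecaster saw that each ring brought one substantial neighbour to the bond and judged the flat passage favourable for pairing large with small, the aryl group on C6 against H7 and the hydroxyl against H4, whose polarised hydrogen might lend the oxygen a weak contact. At the start the rings were pictured as strongly twisted but short of perpendicular, pushed apart by the aryl group and the hydroxyl, with the hydroxyl proton perhaps leaning towards the triazole nitrogen or the face of the aryl ring. Residual conjugation, together with a nitrogen lone pair tied up in its ring, was thought to keep that preference soft. The splayed outer bonds of the triazole ring were taken to ease the flat form. Even so, H7 had to press against C11 and C2, and the aryl ring could escape only by turning towards perpendicular, at the price of its conjugation with the triazole. Any stabilising contact of the hydroxyl proton was lost as well, while the oxygen was squeezed against H4. Conjugation gained across N3-C1 offered only a small refund, and the forecaster summed these terms to a moderate barrier.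

The calculation then followed the same bond through the whole passage. The potential aims to copy ωB97M-V with def2-TZVPD. The geometry comes first. At the saddle point C6 faces C7 and C4 faces C10. The angle between the two ring planes goes from about 60° in the form it leaves to 0° at the saddle point and to about 60° in the form it reaches. On the twist at the start the forecaster said 70°, which is about 10° too wide. The torsion angle C6-N3-C1-C10 measures 180° at the saddle. In the form it leaves N3-C1 is 1.42 Å, at the saddle point 1.43 Å, in the form it reaches 1.42 Å. Where C6 passes C7, the nearest approach is C11···H7 at 2.23 Å, and on the edge where C4 faces C10, the closest contact at the saddle point is H4···O9 at 2.07 Å. The group joined through C6-C11 turns as well.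

The energies come last. Gas-phase electronic energy is meant, measured from the starting form. The calculation shows a barrier of 8.1 kcal/mol. The path started from one starting conformer. The guess for the barrier, 9.0 kcal/mol, ended up 0.9 kcal/mol too high. The end minus the start comes to 0.0 kcal/mol, and the two count as level. Only this passage was computed, not the one that brings C6 past C10.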